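`C[C@H](N[CH:1]=[O:6])[CH2:4][OH:7]`

Let us start with the ring in which the bonds change. At the saddle point the reacting atoms form a ring of six atoms, and we can walk round it on the board: C1, H4, C4, O7, H7, O6, and back to C1. The starting molecule is `C[C@H](N[CH:1]=[O:6])[CH2:4][OH:7]`. It carries a formyl group on nitrogen, with C1 doubly bonded to O6, and a hydroxymethyl end, where C4 holds H4 and O7 holds H7.

Now we read what has to happen to reach `C[C@H](N[CH2:1][OH:6])[CH:4]=[O:7]`. H4 leaves C4 and goes to C1: C4-H4 breaks and C1-H4 forms. H7 leaves O7 and goes to O6: O7-H7 breaks and O6-H7 forms. That makes two bonds that break and two that form, all to hydrogen. The two carbon-oxygen bonds trade roles in the same step. C4-O7 rises to a double bond, and we have an aldehyde at that end. C1-O6 drops to a single bond, and the former formyl carbon now bears a hydroxyl group. In short, the alcohol end hands two hydrogens across to the formyl group within one molecule.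

Before we write any energy, we fix the convention: energies are given in electronic energy at B3LYP-D3(BJ)/def2-SVP in the gas phase, unless something else is named, and a barrier is counted from the minimum at the reactant end of the path. The saddle point and the minima on both sides of it were optimised there, and every other level enters as a single point on those geometries.

So what is open? How high is the barrier for passing two hydrogens round this ring? And what does each of the other three levels do to that number?

We take the shifts one by one, beginning with the level that keeps the basis set of the geometries. In electronic energy in the gas phase, the change from B3LYP-D3(BJ)/def2-SVP to B3LYP/def2-SVP//B3LYP-D3(BJ)/def2-SVP moves the barrier, counted from the minimum at the reactant end of the path, by 0.5 kcal/mol, which counts as about the same. Next we turn to the two levels with the other basis set. In electronic energy in the gas phase, the change from B3LYP-D3(BJ)/def2-SVP to M06-2X/def2-TZVP//B3LYP-D3(BJ)/def2-SVP raises the barrier, counted from the minimum at the reactant end of the path, by 3.0 kcal/mol. For the remaining level, in electronic energy in the gas phase, the change from B3LYP-D3(BJ)/def2-SVP to ωB97M-V/def2-TZVP//B3LYP-D3(BJ)/def2-SVP raises the barrier, counted from the minimum at the reactant end of the path, by 2.0 kcal/mol.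

With the shifts on the board, we write the barriers themselves beside them, in the same order of levels: on the geometries optimised at B3LYP-D3(BJ)/def2-SVP, the saddle point's and those of the minima on both sides, the barrier in electronic energy above the minimum at the reactant end of the path in the gas phase comes to 59.4 kcal/mol at B3LYP-D3(BJ)/def2-SVP, 59.9 kcal/mol at B3LYP/def2-SVP, 62.5 kcal/mol at M06-2X/def2-TZVP and 61.5 kcal/mol at ωB97M-V/def2-TZVP.

What about the two ends of the path? We give the reaction energies their own corner of the board. At the geometries' own level the calculation finds a 20.5 kcal/mol reaction energy in electronic energy between the minima at the two ends of the path at B3LYP-D3(BJ)/def2-SVP in the gas phase. The second entry is a 20.7 kcal/mol reaction energy in electronic energy between the minima at the two ends of the path at B3LYP/def2-SVP//B3LYP-D3(BJ)/def2-SVP in the gas phase. Then comes a 19.2 kcal/mol reaction energy in electronic energy between the minima at the two ends of the path at M06-2X/def2-TZVP//B3LYP-D3(BJ)/def2-SVP in the gas phase. The closing entry in this corner is an 18.9 kcal/mol reaction energy in electronic energy between the minima at the two ends of the path at ωB97M-V/def2-TZVP//B3LYP-D3(BJ)/def2-SVP in the gas phase.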